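I start with what is drawn. The chain is `C[C:4](=[N:9]/N)/[N:5]=[C:3](\C)N`. C3 carries a methyl group and an amino group and is doubly bonded to N5. N5 is singly bonded to C4. C4 carries a methyl group and is doubly bonded to N9. N9 carries an amino group. The product is `C[C:4]1=[N:5][C:3](C)(N)[N:9]1N`, a ring of four atoms: C4, N5, C3 and N9.

Now the bonds. C3-N9 forms, and that closes the ring. C3-N5 drops to a single bond. C4-N5 rises to a double bond. C4-N9 drops to a single bond. One new bond, and the double bonds shift around it.

What would someone say who has only these drawings? The forecaster reasoned that a ring of four atoms with two nitrogens and a double bond inside would be costly to build. It thought that the amino and methyl groups on C3 should slow an attack by N9 at that carbon. It reasoned that the amino group on N9 would help the attacking nitrogen slightly. The forecaster expected the conjugation between the two imine units to be given up, so that the product should lie above the reactant. The forecaster concluded that the barrier should be high, and that the transition state should be late. The forecaster pictured ring closure and the shift of the double bonds going on in a single stage, and it expected no intermediate on the way.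

I need conventions before any number. For the energies, what follows is electronic energy at B3LYP-D3(BJ)/def2-SVP in the gas phase wherever nothing else is named, with each barrier counted from the minimum at the reactant end of the path. For the bonding, the charges are IAO charges and the bond orders are of Wiberg's kind, in the IAO basis.

Where does the top of the path lie? The calculation gives that the transition state comes at 41% of the stretch of the path in which the bonds change. On the position: the blind forecast that the transition state would be late does not hold: judged by how far the bond changes have come, the transition state is early.

How high is that top? The calculation gives a barrier of 57.8 kcal/mol in electronic energy above the minimum at the reactant end of the path at B3LYP-D3(BJ)/def2-SVP in the gas phase. On the same geometries it gives a barrier of 55.6 kcal/mol in electronic energy above the minimum at the reactant end of the path at ωB97M-V/def2-TZVP//B3LYP-D3(BJ)/def2-SVP in the gas phase. On the height: the blind forecast of 38.0 kcal/mol for the barrier in electronic energy above the minimum at the reactant end of the path at B3LYP-D3(BJ)/def2-SVP in the gas phase came out 19.8 kcal/mol too low.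

I move on along the path and keep my eye on the gap between C3 and N9. The calculation gives that 50% into the stretch of the path in which the bonds change, the electronic energy at B3LYP-D3(BJ)/def2-SVP in the gas phase stands at 57.0 kcal/mol above the minimum at the reactant end of the path; C3-N9 is 2.09 Å long (bond order 0.43).

What to look at next? The same pair of atoms, close to the product end of the stretch, and the energy there. The calculation gives that 95% into that stretch the energy stands at 39.0 kcal/mol; C3-N9 is 1.66 Å long (bond order 0.78).

One question is left, the shape of the path. On that: the blind forecast that the path would run in one stage holds: the path runs in one stage.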